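`CC(C)(C)[CH2:1]/[CH:6]=[CH:4]\[CH:8]=[CH:3]/[CH:10]=[CH2:5]`

The bonds to be made and broken, H1-C5 and H1-C1, are read off this reaction: `CC(C)(C)[CH2:1]/[CH:6]=[CH:4]\[CH:8]=[CH:3]/[CH:10]=[CH2:5]>>CC(C)(C)/[CH:1]=[CH:6]/[CH:4]=[CH:8]\[CH:3]=[CH:10]/[CH3:5]`. As drawn, from left to right, this step is a [1,7]-sigmatropic hydrogen shift.

The reactant is an open chain of seven carbons, running from C1 through C6, C4, C8, C3 and C10 to C5. C1 is a saturated carbon: it bears a tert-butyl group, two hydrogens, one of them H1, and the chain carbon C6. The chain holds three double bonds, between C6 and C4, between C8 and C3, and between C10 and C5, and a single bond separates each from the next. The inner two of these are drawn cis. C5 is a methylene end, joined to C10 and bearing two hydrogens.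

H1 is the hydrogen that shifts from one end of the chain to the other: H1-C1 breaks, and H1-C5 forms. All six carbon-carbon bonds between C1 and C5 change as drawn. C1-C6 rises to a double bond, C6-C4 drops to a single bond, C4-C8 rises to a double bond, C8-C3 drops to a single bond, C3-C10 rises to a double bond, and C10-C5 drops to a single bond. The carbon skeleton stays as it is, and the bonds of the tert-butyl group are untouched.

In the product, C5 is a methyl end with the former H1 among its three hydrogens, and C1 bears the tert-butyl group, one hydrogen and a new double bond to C6. That double bond is drawn trans, with the tert-butyl group and C4 on opposite sides, and the new double bonds between C4 and C8 and between C3 and C10 are drawn cis.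

Both barriers are electronic energies in the gas phase, counted from the reactant at its lowest located minimum, on geometries from B3LYP-D3(BJ)/def2-SVP. This step's barrier reads 26.4 kcal/mol at M06-2X/def2-TZVP and 27.5 kcal/mol at ωB97M-V/def2-TZVP, a move by +1.1 kcal/mol. Among the 151 steps of its class computed alike the median move is +1.4 kcal/mol; between +1.0 kcal/mol and +1.9 kcal/mol lie eight of ten: this step lies inside that span. A next step of this class computed alike: its barrier at M06-2X/def2-TZVP plus the class's median, give or take 0.5 kcal/mol, is what to expect at ωB97M-V/def2-TZVP: it held in eight of ten or more of these steps. This step's own sum, 27.8 kcal/mol, misses its barrier at ωB97M-V/def2-TZVP by 0.3 kcal/mol: within the allowance.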